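`O=[N+]([O-])/[CH:2]=[CH:8]/[CH:3]=[CH2:9].O=C(C(F)(F)F)[C:4]1=[CH:5]CCC1`

The nitro group sits on C2, at one end of the chain C2, C8, C3, C9, and the other end, C9, is a plain methylene carrying two hydrogens. The second molecule is built on a five-membered carbon ring. Its ring double bond is C5-C4: C4 carries a carbonyl group with a trifluoromethyl group on it, and C5 carries one hydrogen.

The reaction as drawn: `O=[N+]([O-])/[CH:2]=[CH:8]/[CH:3]=[CH2:9].O=C(C(F)(F)F)[C:4]1=[CH:5]CCC1>>O=C(C(F)(F)F)[C@@:4]12CCC[C@@H:5]1[CH2:9][CH:3]=[CH:8][C@H:2]2[N+](=O)[O-]`

Reading across, C9-C5 forms and C2-C4 forms, closing a new six-membered ring. C3-C8 rises to a double bond. C9-C3 drops to a single bond, C8-C2 drops to a single bond, and C5-C4 drops to a single bond.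

The step drawn here, read from left to right, is a Diels-Alder reaction. The group on the reacting carbon of the ring sits under the diene's two inner atoms, and the ring that holds the reacting double bond points away from them.

So, one saddle point: how high is its barrier, and how far does that number move with the kind of energy and the method?

What follows is electronic energy at ωB97M-V/def2-TZVP on geometries from B3LYP-D3(BJ)/def2-SVP in the gas phase, with each barrier counted from the separated molecules, wherever nothing else is named. The calculation gives a 15.5 kcal/mol barrier in electronic energy above the separated molecules at ωB97M-V/def2-TZVP//B3LYP-D3(BJ)/def2-SVP in the gas phase.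

Now up the ladder of energy kinds. Zero-point energy is the vibrational energy a molecule keeps even at absolute zero. The saddle point then stands at a 17.4 kcal/mol barrier in electronic energy with zero-point energy above the separated molecules at ωB97M-V/def2-TZVP//B3LYP-D3(BJ)/def2-SVP in the gas phase. As a shift, the barrier, counted from the separated molecules, rises by 1.9 kcal/mol when electronic energy with zero-point energy takes the place of electronic energy at B3LYP-D3(BJ)/def2-SVP in the gas phase. Enthalpy comes next, with a 16.5 kcal/mol barrier in enthalpy above the separated molecules at ωB97M-V/def2-TZVP//B3LYP-D3(BJ)/def2-SVP in the gas phase.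

Free energy enters as a 32.1 kcal/mol barrier in free energy (harmonic, 1 atm) above the separated molecules at ωB97M-V/def2-TZVP//B3LYP-D3(BJ)/def2-SVP in the gas phase. Seen as a shift, the barrier, counted from the separated molecules, rises by 16.6 kcal/mol when free energy (harmonic, 1 atm) takes the place of electronic energy at B3LYP-D3(BJ)/def2-SVP in the gas phase. Low modes next: the Grimme treatment yields a 32.7 kcal/mol barrier in free energy (low modes after Grimme, 1 atm) above the separated molecules at ωB97M-V/def2-TZVP//B3LYP-D3(BJ)/def2-SVP in the gas phase. For that treatment, the barrier, counted from the separated molecules, rises by 17.2 kcal/mol when free energy (low modes after Grimme, 1 atm) takes the place of electronic energy at B3LYP-D3(BJ)/def2-SVP in the gas phase.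

What about the standard state? The harmonic route now shows a 30.2 kcal/mol barrier in free energy (harmonic, 1 M) above the separated molecules at ωB97M-V/def2-TZVP//B3LYP-D3(BJ)/def2-SVP in the gas phase. Its shift reads like this: the barrier, counted from the separated molecules, rises by 14.7 kcal/mol when free energy (harmonic, 1 M) takes the place of electronic energy at B3LYP-D3(BJ)/def2-SVP in the gas phase. The Grimme route shows a 30.8 kcal/mol barrier in free energy (low modes after Grimme, 1 M) above the separated molecules at ωB97M-V/def2-TZVP//B3LYP-D3(BJ)/def2-SVP in the gas phase. Here too, the barrier, counted from the separated molecules, rises by 15.3 kcal/mol when free energy (low modes after Grimme, 1 M) takes the place of electronic energy at B3LYP-D3(BJ)/def2-SVP in the gas phase.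

Back to electronic energy, keeping the structures and changing the method. On the geometries optimised at B3LYP-D3(BJ)/def2-SVP, the saddle point's and those of the minima on both sides, the barrier in electronic energy above the separated molecules in the gas phase comes to 7.0 kcal/mol at B3LYP-D3(BJ)/def2-SVP, 10.3 kcal/mol at M06-2X/6-31G(d), 14.2 kcal/mol at ωB97X-D/6-311+G(d,p), 16.9 kcal/mol at ωB97X-D/def2-TZVP and 15.5 kcal/mol at ωB97M-V/def2-TZVP. Taking the methods one at a time, set against B3LYP-D3(BJ)/def2-SVP, M06-2X/6-31G(d)//B3LYP-D3(BJ)/def2-SVP raises the barrier, counted from the separated molecules, by 3.3 kcal/mol; both barriers are in electronic energy in the gas phase. Next, set against B3LYP-D3(BJ)/def2-SVP, ωB97X-D/6-311+G(d,p)//B3LYP-D3(BJ)/def2-SVP raises the barrier, counted from the separated molecules, by 7.2 kcal/mol; both barriers are in electronic energy in the gas phase. And set against B3LYP-D3(BJ)/def2-SVP, ωB97X-D/def2-TZVP//B3LYP-D3(BJ)/def2-SVP raises the barrier, counted from the separated molecules, by 9.9 kcal/mol; both barriers are in electronic energy in the gas phase.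

Where does the step lead? The step has a reaction energy that comes to -28.5 kcal/mol in electronic energy between the minima at the two ends of the path at B3LYP-D3(BJ)/def2-SVP in the gas phase. It also has a reaction energy that comes to -33.5 kcal/mol in electronic energy between the minima at the two ends of the path at ωB97M-V/def2-TZVP//B3LYP-D3(BJ)/def2-SVP in the gas phase.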